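Start with the azide `[N-:8]=[N+:6]=[N:9]c1ccc(Cl)cc1`. Three nitrogens stand in a row: N9 carries the para-chlorophenyl ring, N6 sits in the middle with the formal positive charge, and N8 is the terminal atom, with the formal negative charge and nothing else attached. The partner `C[C:4]#[C:5]Br` is a short alkyne with two different ends. C4 carries a methyl group, C5 carries a bromine, and a triple bond joins the two carbons.

What has to happen can be read from the drawings. Each end of the azide must take one alkyne carbon, and the five atoms N9, N6, N8, C4 and C5 close into one ring. There are two ways to pair them. On the bromo-bearing carbon at terminal nitrogen path, N8-C5 and N9-C4 form, and the product is `C[c:4]1[c:5](Br)[n:8][n:6][n:9]1-c1ccc(Cl)cc1`. On the bromo-bearing carbon at substituted nitrogen path, N8-C4 and N9-C5 form, and the product is `C[c:4]1[n:8][n:6][n:9](-c2ccc(Cl)cc2)[c:5]1Br`. One product has the methyl group on the ring carbon bonded to N9 and the bromine on the carbon bonded to N8; the other has the two groups exchanged.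

Which pairing should have the lower barrier? The forecaster mistook N8 for the more nucleophilic azide end, which is in fact the substituted nitrogen N9, and thought that N8 would close its bond earlier than N9. The forecaster reasoned, probably mistakenly, that the bromine would draw density from C5 and make it the more electrophilic alkyne carbon, a role that more likely falls to C4. The forecaster expected that N8 would pair with C5. The forecaster argued that a bromine on the carbon bonded to N9 would press against the ortho hydrogens of the aryl ring, and that a methyl group would tolerate that contact somewhat better. The forecaster expected that the bromo-bearing carbon at terminal nitrogen path would have the lower barrier.

What follows is electronic energy at ωB97M-V/def2-TZVP on geometries from B3LYP-D3(BJ)/def2-SVP in the gas phase wherever nothing else is named, with each barrier counted from the separated molecules. On the two barriers, the blind forecast that the bromo-bearing carbon at terminal nitrogen path would have the lower barrier does not hold: the barrier in electronic energy above the separated molecules at ωB97M-V/def2-TZVP//B3LYP-D3(BJ)/def2-SVP in the gas phase on the bromo-bearing carbon at terminal nitrogen path, 21.4 kcal/mol, and that on the bromo-bearing carbon at substituted nitrogen path, 21.2 kcal/mol, are about the same.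

Set side by side, the barrier in electronic energy above the separated molecules at ωB97M-V/def2-TZVP//B3LYP-D3(BJ)/def2-SVP in the gas phase of the bromo-bearing carbon at substituted nitrogen path and that of the bromo-bearing carbon at terminal nitrogen path lie 0.2 kcal/mol apart, which counts as about the same. The bromo-bearing carbon at substituted nitrogen path and the bromo-bearing carbon at terminal nitrogen path lie too close to name a winner.

What do the two saddle points look like? The charges are IAO charges and the bond orders are of Wiberg's kind, in the IAO basis, at B3LYP-D3(BJ)/def2-SVP. Each saddle point has a place along its path, and the transition state is early in both paths.

Each path makes two new bonds, one from each end of the azide, and the next question is whether one of them runs in front of the other. N8-C5 and N9-C4 are about equally far along at the transition state of the bromo-bearing carbon at terminal nitrogen path. N8-C4 and N9-C5 are about equally far along at the transition state of the bromo-bearing carbon at substituted nitrogen path. The two paths are about the same in the mean share of their change in bond order that the two forming bonds have made, the charge on N9 and the synchronicity, all at the transition state.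

Which charges do the atoms of the alkyne and the azide end carry at these points? The calculation has N8 with a charge of -0.12 e at the transition state of the bromo-bearing carbon at terminal nitrogen path, C5 with a charge of -0.20 e and C4 with a charge of 0.00 e. Across the fork stand N8 with a charge of -0.14 e at the transition state of the bromo-bearing carbon at substituted nitrogen path, C5 with a charge of -0.19 e and C4 with a charge of -0.03 e.

Beyond the saddle points lie the two products with their rings closed. For these two products, the reaction energy in electronic energy between the separate, relaxed molecules of the two sides at ωB97M-V/def2-TZVP//B3LYP-D3(BJ)/def2-SVP in the gas phase on the bromo-bearing carbon at substituted nitrogen path, -72.3 kcal/mol, is higher than that on the bromo-bearing carbon at terminal nitrogen path, -74.2 kcal/mol.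

One question remains, on the method that supplied the geometries. How do the two barriers compare there? The barrier in electronic energy above the separated molecules at B3LYP-D3(BJ)/def2-SVP in the gas phase on the bromo-bearing carbon at terminal nitrogen path, 16.1 kcal/mol, and that on the bromo-bearing carbon at substituted nitrogen path, 15.3 kcal/mol, are about the same.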